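The bonds to make and break can be read straight off the drawing: `CO/[C:4]([CH:1]=[CH2:8])=[CH:9]/[CH:6]=[C:2]=O>>CO[C:4]1=[CH:1][CH2:8][C:2](=O)[CH:6]=[CH:9]1`. C2-C8 is the one new bond, and it closes the ring. No bond breaks outright, and the rest of the work is a reshuffle of double bonds. C2-C6, C9-C4 and C1-C8 drop to single bonds, and C6-C9 and C4-C1 rise to double bonds.

To see how that works, walk along the open chain from the methylene end. C8 is double-bonded to C1, C1 is singly bonded to C4, C4 is double-bonded to C9, C9 is singly bonded to C6, and C6 is double-bonded to C2, the ketene carbon, which also carries the oxygen. So three double bonds alternate with two single bonds, and the two ends of that run are C8 and C2. As drawn, the vinyl group and the ketene arm stand on the same side of the double bond between C4 and C9, with the methoxy group on the opposite side.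

Now read the product round its six-membered ring, starting at the ketone carbon. C2 is joined to C6 and C8. C6 is double-bonded to C9, C9 is singly bonded to C4, which still holds the methoxy group, and C4 is double-bonded to C1. C1 is singly bonded to C8, the ring's methylene carbon, which links back to C2. The carbon-oxygen double bond on C2 is there on both sides of the arrow. No hydrogen changes place: C8 carries two in both structures, and C1, C6 and C9 carry one each.

How high is the climb from open chain to ring? Energies are electronic, at B3LYP-D3(BJ)/def2-SVP; the barrier is counted from the minimum at the reactant end of the path; each number in a solvent rests on single points at the gas-phase geometries and is set against the gas phase; 0.5 kcal/mol or less counts as about the same. In the calculation, the ring closure has a barrier of 8.6 kcal/mol in the gas phase. For acetonitrile, the conductor-like model lowers the barrier by 0.5 kcal/mol; SMD lowers it by 0.8 kcal/mol: the first counts as about the same as in the gas phase. For toluene, the conductor-like model lowers the barrier by 0.3 kcal/mol; SMD lowers it by 0.6 kcal/mol: the first counts as about the same as in the gas phase. In the conductor-like model the barrier comes out about the same in acetonitrile and in toluene: 0.2 kcal/mol apart. By charge is meant the IAO charge. The labelled atoms are the six chain carbons C1, C2, C4, C6, C8 and C9, and all the changing bonds lie among them: C2-C8 forms, C2-C6, C9-C4 and C1-C8 drop to single bonds, and C6-C9 and C4-C1 rise to double bonds. At the transition state the labelled atoms bear 0.19 e less charge, signs aside, than at the reactant end of the path. In every 100 steps computed alike whose labelled atoms bear over 0.10 e less charge, signs aside, at the transition state, acetonitrile in the conductor-like model lowers the barrier in 31, raises it in 33 and leaves it about the same in 36: this step belongs to the 36 with about the same barrier; in SMD acetonitrile lowers this step's barrier.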